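A: Start from the drawing, `Clc1ccc([C:7]([CH2:1][CH2:6][CH:2]=[CH2:9])=[CH2:5])cc1`. C7 carries the chlorophenyl ring and is double-bonded to the methylene C5. C7 is also joined to C1, C1 to C6, C6 to C2, and C2 is double-bonded to the terminal methylene C9. The chlorine sits across the aryl ring from C7.

B: Which bonds have to change?

A: The whole event is `Clc1ccc([C:7]([CH2:1][CH2:6][CH:2]=[CH2:9])=[CH2:5])cc1>>Clc1ccc([C:7](=[CH2:1])[CH2:5][CH2:9][CH:2]=[CH2:6])cc1`. C9-C5 forms and C6-C1 breaks. C1-C7 rises to a double bond and C7-C5 drops to a single bond. C2-C6 rises to a double bond and C9-C2 drops to a single bond. The product as drawn is the same molecule, `C=CCCC(=C)c1ccc(Cl)cc1`.

B: Where is the fork, then, if the bonds are the same?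

A: In the shape of the six reacting atoms at the saddle point. One path goes by the name boat, the other by the name chair.

B: What would one say from the structures alone?

A: The forecaster reasoned that the chair would keep C7 and C2 apart. It reasoned that the boat would set these two atoms over one another and would eclipse the groups on the termini. The forecaster thought that the open chain would leave both shapes within reach. The forecaster judged that the aryl group on C7 would help both shapes alike and might trim the gap a little. The forecaster expected that the chair path would have the lower barrier, by a gap usual for open hexadienes.

B: First the convention for the energies.

A: Here what follows is electronic energy at ωB97M-V/def2-TZVP on geometries from B3LYP-D3(BJ)/def2-SVP in the gas phase wherever nothing else is named, with each barrier counted from the reactant at its lowest located minimum. On which barrier lies below: the blind forecast that the chair path would have the lower barrier holds: the barrier in electronic energy above the reactant at its lowest located minimum at ωB97M-V/def2-TZVP//B3LYP-D3(BJ)/def2-SVP in the gas phase on the boat path, 44.5 kcal/mol, is higher than that on the chair path, 36.5 kcal/mol.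

B: And the size of the gap?

A: The blind forecast of 7.0 kcal/mol for the gap by which the chair path would lie below the other, both barriers taken in electronic energy above the reactant at its lowest located minimum at ωB97M-V/def2-TZVP//B3LYP-D3(BJ)/def2-SVP in the gas phase, came out 1.0 kcal/mol too small, which counts as a hit.

B: Take the boat saddle point in detail.

A: The optimised structure has 2.16 Å for C9-C5 and 2.17 Å for C6-C1 at the boat transition state. For what comes next, by bond order is meant the Wiberg bond order in the IAO basis, at B3LYP-D3(BJ)/def2-SVP. There C9-C5 has made 44% of its change in bond order at the boat transition state, and C6-C1 has made 56% of its change in bond order.

B: Now the chair.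

A: Its saddle point shows 1.80 Å for C9-C5 and 1.79 Å for C6-C1 at the chair transition state. In bond order, C9-C5 has made 68% of its change in bond order, and C6-C1 has made 31% of its change in bond order. On the sequence there, at the chair transition state, C6-C1 is less advanced than C9-C5.

B: What does the reaction energy come to?

A: Product and reactant are one molecule, and the reaction energy in electronic energy between the separate, relaxed molecules of the two sides at ωB97M-V/def2-TZVP//B3LYP-D3(BJ)/def2-SVP in the gas phase on the boat path, 0.0 kcal/mol, and that on the chair path, 0.0 kcal/mol, are about the same.

B: Give me the verdict between the two shapes.

A: In the calculation, the barrier in electronic energy above the reactant at its lowest located minimum at ωB97M-V/def2-TZVP//B3LYP-D3(BJ)/def2-SVP in the gas phase of the chair path lies 8.0 kcal/mol below that of the boat path. Accordingly the chair path is favoured over the boat path, of the paths computed.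

B: Set the two saddle points side by side, the new bond to begin with.

A: In length, C9-C5 at the boat transition state, 2.16 Å, is longer than that bond at the chair transition state, 1.80 Å. In bond order, the share of its change in bond order that C9-C5 has made at the boat transition state, 44%, is smaller than that at the chair transition state, 68%.

B: And the bond that is lost?

A: For its bond order, the share of its change in bond order that C6-C1 has made at the chair transition state, 31%, is smaller than that at the boat transition state, 56%.

B: Does the C6-C1 distance at the transition state go along with the barrier here?

A: In this pair the lower barrier in electronic energy above the reactant at its lowest located minimum at ωB97M-V/def2-TZVP//B3LYP-D3(BJ)/def2-SVP in the gas phase goes with the shorter C6-C1 distance at the transition state.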